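In `CO[c:4]1[cH:9][cH:3]o[cH:5]1.C1CC1[CH:6]=[O:7]>>CO[C:4]1=[CH:9][C@H:3]2O[C@@H:5]1[C@H:6](C1CC1)[O:7]2`, C5-C6 and C3-O7 are the two bonds that have to be made, and the four bonds that change order are C6-O7, C5-C4, C9-C3 and C4-C9. The step drawn here, read from left to right, is a hetero-Diels-Alder reaction of a diene with a heterodienophile. The diene is the furan `CO[c:4]1[cH:9][cH:3]o[cH:5]1`. Its five-membered ring consists of the ring oxygen and the four carbons C3, C9, C4 and C5. As drawn, the ring holds two double bonds, C9-C3 and C5-C4, joined through the single bond C4-C9. The ends of the diene are C3 and C5, the two carbons attached to the ring oxygen, and each of them carries one hydrogen. The methoxy group stands on C4, an inner carbon of the diene and the neighbour of C5, while the other inner carbon, C9, carries a hydrogen. The heterodienophile is the aldehyde `[O:7]=[CH:6]C1CC1`. Its double bond C6-O7 joins a carbon bearing one hydrogen and a cyclopropyl group to an oxygen bearing no other substituent.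

C5-C6 forms between the diene end C5 and the aldehyde carbon. C3-O7 forms between the other diene end and the aldehyde oxygen. C6-O7 drops to a single bond. C5-C4 drops to a single bond, C9-C3 drops to a single bond, and C4-C9 rises to a double bond. The product is a bicycle with C3 and C5 as its bridgeheads, and its new six-membered ring consists of C3, C9, C4, C5, C6 and O7. The furan oxygen now spans the two bridgeheads as a one-atom bridge, and the methoxy group stands on the double bond.

Barriers from the separated molecules, in electronic energy, in the gas phase, on geometries optimised at B3LYP-D3(BJ)/def2-SVP. At M06-2X/def2-TZVP this step's barrier is 24.4 kcal/mol, at ωB97M-V/def2-TZVP 22.7 kcal/mol: a move by -1.7 kcal/mol. Among the 638 steps of its class computed alike the median move is -0.2 kcal/mol; between -1.2 kcal/mol and +0.8 kcal/mol lie eight of ten: this step lies under the lower end of that span. The class's median move, -0.2 kcal/mol, is small: what counts on a next step of this class computed alike is the allowance: the barrier at M06-2X/def2-TZVP with the median added came within 1.0 kcal/mol of the barrier at ωB97M-V/def2-TZVP in eight of ten or more of these steps. For this step the sum did not come within the allowance: 24.2 kcal/mol, 1.5 kcal/mol from its barrier at ωB97M-V/def2-TZVP.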